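In `N#CC[N:3]=[N+:1]=[N-:6].CS[C:2]#[CH:5]>>CS[c:2]1[n:3](CC#N)[n:1][n:6][cH:5]1` two bonds have to be made, N3-C2 and N6-C5, and none has to be broken outright. The azide is a chain of three nitrogens: N3 carries the cyanomethyl group, N1 in the centre bears the formal positive charge, and N6 at the end bears the formal negative charge. The alkyne has two unlike ends: C2 carries the sulfur of the methylsulfanyl group, and C5 carries a hydrogen. Each end of the nitrogen chain has to meet one end of the triple bond. With two unlike ends on the alkyne, two orientations exist, and the one drawn here joins N3 to C2 and N6 to C5. In the drawn product the cyanomethyl group and the methylsulfanyl group therefore stand on neighbouring ring atoms, N3 and C2, while C5 keeps its hydrogen and is bonded to N6. Three further bonds stay in place and change their character. C2-C5, a triple bond in the alkyne, becomes a ring bond of the product, and N3-N1 and N1-N6, both drawn double in the azide, become ring bonds as well. The ring of the product has five atoms, C2, N3, N1, N6 and C5: three nitrogens and two carbons. The product as drawn carries no formal charge on any atom. No bond of the cyano group changes, and neither does the bond from sulfur to its methyl group. Both new bonds form in the same step, and at the saddle point of that step the reacting atoms form a ring of five atoms. How high does this saddle point stand? Energies are electronic, at B3LYP-D3(BJ)/def2-SVP; the barrier is counted from the complex of the two partners; each number in a solvent rests on single points at the gas-phase geometries and is set against the gas phase; 0.5 kcal/mol or less counts as about the same. For this step the calculation arrives at a barrier of 19.2 kcal/mol in the gas phase. The conductor-like model lowers the barrier by 0.1 kcal/mol in acetonitrile and lowers it by 0.1 kcal/mol in toluene: both count as about the same as in the gas phase. SMD lowers the barrier by 0.7 kcal/mol in acetonitrile and lowers it by 1.0 kcal/mol in toluene. For toluene SMD leaves the barrier 0.9 kcal/mol below the conductor-like model's, the larger of the two gaps between the models. The charges are IAO charges. The labelled atoms are the azide nitrogens N3, N1 and N6 and the alkyne carbons C2 and C5; at them the bonds N3-C2 and N6-C5 form, and the bonds N3-N1, N1-N6 and C2-C5 pass from multiple bonds as drawn to ring bonds. Signs aside, the labelled atoms bear 0.25 e less charge at the transition state than at the reactant end of the path. In every 100 steps computed alike whose labelled atoms bear over 0.10 e less charge, signs aside, at the transition state, acetonitrile in the conductor-like model lowers the barrier in 31, raises it in 33 and leaves it about the same in 36: this step belongs to the 36 with about the same barrier; in SMD acetonitrile lowers this step's barrier.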